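The forecaster could see the structures, the bonds that change, the level, the medium and the question asked; it could see no number from the calculation. So, notes to self, start where it started, with the drawing:

`CC(C)(C)O[C@@:6](Oc1ccccc1)([N@@H+:3]([C@H](O)COc1c(Br)c(Br)c(Br)c2c1OC(C)(C)C2)C(C)(C)C)[O-:4].[nH:2]1cccc[c:5]1=[O:7]>>O([C@@:6](Oc1ccccc1)([N:3]([C@@H](COc1c(Br)c(Br)c(c2CC(C)(C)Oc21)Br)O)C(C)(C)C)[OH:4])C(C)(C)C.c1c[n:2][c:5]([OH:7])cc1`

The change drawn is a proton relay by way of 2-pyridone that turns a zwitterionic tetrahedral adduct into the neutral one.

Read off the drawing. In the substrate, N3 carries H3 and a positive charge. The same nitrogen bears a tert-butyl group and a carbon with a hydroxyl group, and that carbon links through a methylene and an ether oxygen to a ring system with three bromines. C6 sits next to N3 and holds O4, which carries the negative charge, along with a tert-butoxy and a phenoxy group. In the pyridone, H2 sits on N2 and O7 is double-bonded to C5. On the product side, O4-H2 and H3-O7 are new bonds, while N3-H3 and N2-H2 are gone. Two bonds form and two break, and neither product carries a charge.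

Now the forecast, retold before any numbers. The forecaster reasoned that charge separation between N3 and O4 would make the reactant very high in energy. It expected collapse to a neutral species to be strongly downhill despite some cost for the tautomer change in the pyridone. The forecaster concluded that such a step should have an early transition state and a very flat profile. Zero-point loss of the two stretching modes at the saddle point should flatten the free energy profile further.

For the lengths, the forecaster reasoned that the alkoxide oxygen O4 would be a strong base and that H2 would be fairly acidic. It expected H2 to be strongly drawn toward O4. It reasoned that early character would keep H2 slightly closer to N2 than to O4 at the saddle point, with the proton nearly shared.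

Now the calculation.

Both energies and geometries were taken from the neural network potential OrbMol v2.

For the energies, gas-phase free energy (298 K, 1 atm, low modes treated after Grimme) is meant, counted from the minimum at the start of the path; at the start of the path the molecules form a single complex.

The height comes first. The step has a barrier of 6.1 kcal/mol. The blind guess of 3.0 kcal/mol for the barrier lies 3.1 kcal/mol under the calculated value. Next comes a reaction energy of 1.0 kcal/mol, from the first minimum to the last, where the products lie together as one complex. At this level and between these minima, the step is slightly uphill, not strongly downhill as forecast. Only one starting arrangement and conformer of the partners was followed.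

Then the geometry. Both moving hydrogens sit on nitrogen in the reactant picture, where the optimised structure has N2-H2 at 1.04 Å at the reactant end of the path and an N3-H3 distance of 1.04 Å at the path's reactant end. For the other side of the step, the computation finds an H3-O7 separation of 0.98 Å at the product end and an O4-H2 distance of 1.00 Å at the product end.

Take H3 at the saddle point, caught between N3 and O7. The structure there has N3-H3 of length 1.18 Å at the transition state and an H3-O7 distance of 1.34 Å at the saddle.

Bond orders are the other way to read this picture, and GFN2-xTB provided the Wiberg bond orders. For H3 the computed pair is an N3-H3 bond order of 0.55 in the transition structure and an H3-O7 bond order of 0.32. For H2 the pair is an N2-H2 bond order of 0.20 and an O4-H2 bond order of 0.66. Away from the hydrogens there are a C6-O4 bond order of 1.05, an N3-C6 bond order of 0.85 and an O7-C5 bond order of 1.32.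

That leaves the lengths around H2. On the oxygen side, the saddle point shows O4-H2 at 1.06 Å at the transition state. The guess of 1.28 Å for O4-H2 is 0.22 Å longer than the calculated value. On the nitrogen side, the same structure has N2-H2 measuring 1.54 Å at the transition state. The forecast of 1.22 Å for N2-H2 is 0.32 Å shorter than the calculated value. The potential approximates ωB97M-V/def2-TZVPD. The energy of the saddle point was lowered by three tenths of a kcal/mol, a correction fitted to DFT on related steps. Not drawn is a hydrogen bond at the start and at the saddle point, from a hydroxyl hydrogen of the substrate to O4. A hydrogen bond that is not drawn joins the former H3 to a bridging oxygen of the substrate at the end.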